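The bonds to make and break can be read off `C[SiH:6](C)[C:8](c1ccc(C(F)(F)F)cc1)=[O:1]>>C[SiH:6](C)[O:1][C:8]c1ccc(C(F)(F)F)cc1`: Si6-O1 forms and Si6-C8 breaks. C8-O1 drops to a single bond. The silicon atom keeps its hydrogen and its two methyl groups, and the ring with its trifluoromethyl group stays on C8. In the product, C8 has two neighbours, O1 and a ring carbon.

The step drawn here, read from left to right, is a 1,2-shift of silicon from carbon to oxygen in an acylsilane.

How high is the saddle point of this step, and what separates its two ends? The saddle point and the minima on both sides were optimised at B3LYP-D3(BJ)/def2-SVP. The level is B3LYP-D3(BJ)/def2-SVP in the gas phase, the energies are given in electronic energy and a barrier is counted from the reactant at its lowest located minimum, unless something else is named. On these structures the calculation finds a 36.6 kcal/mol barrier above the reactant at its lowest located minimum, in electronic energy at B3LYP-D3(BJ)/def2-SVP in the gas phase. Beside the barrier stands a reaction energy that comes to 30.6 kcal/mol between the reactant and the product, each at its lowest located minimum, in electronic energy at B3LYP-D3(BJ)/def2-SVP in the gas phase.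

What do other levels give for these two numbers? Each of them is a single point on the structures just named, so the atoms stay where that optimisation left them.

Take B3LYP/6-31G(d). The step here has a 32.7 kcal/mol barrier above the reactant at its lowest located minimum, in electronic energy at B3LYP/6-31G(d)//B3LYP-D3(BJ)/def2-SVP in the gas phase. Its two ends show a reaction energy that comes to 27.9 kcal/mol between the reactant and the product, each at its lowest located minimum, in electronic energy at B3LYP/6-31G(d)//B3LYP-D3(BJ)/def2-SVP in the gas phase. In electronic energy in the gas phase, the change from B3LYP-D3(BJ)/def2-SVP to B3LYP/6-31G(d)//B3LYP-D3(BJ)/def2-SVP lowers the barrier, counted from the reactant at its lowest located minimum, by 3.9 kcal/mol.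

What comes out at ωB97X-D/def2-SVP? This single point yields a 36.5 kcal/mol barrier above the reactant at its lowest located minimum, in electronic energy at ωB97X-D/def2-SVP//B3LYP-D3(BJ)/def2-SVP in the gas phase. The two ends show a reaction energy that comes to 31.2 kcal/mol between the reactant and the product, each at its lowest located minimum, in electronic energy at ωB97X-D/def2-SVP//B3LYP-D3(BJ)/def2-SVP in the gas phase. In electronic energy in the gas phase, the change from B3LYP-D3(BJ)/def2-SVP to ωB97X-D/def2-SVP//B3LYP-D3(BJ)/def2-SVP moves the barrier, counted from the reactant at its lowest located minimum, by 0.1 kcal/mol: the two values count as about the same.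

And at ωB97X-D/6-311+G(d,p)? Here the step has a 36.4 kcal/mol barrier above the reactant at its lowest located minimum, in electronic energy at ωB97X-D/6-311+G(d,p)//B3LYP-D3(BJ)/def2-SVP in the gas phase. With it goes a reaction energy that comes to 29.7 kcal/mol between the reactant and the product, each at its lowest located minimum, in electronic energy at ωB97X-D/6-311+G(d,p)//B3LYP-D3(BJ)/def2-SVP in the gas phase. In electronic energy in the gas phase, the change from B3LYP-D3(BJ)/def2-SVP to ωB97X-D/6-311+G(d,p)//B3LYP-D3(BJ)/def2-SVP moves the barrier, counted from the reactant at its lowest located minimum, by 0.2 kcal/mol: the two values count as about the same.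

Which values belong to ωB97X-D/def2-TZVP? The calculation arrives at a 32.7 kcal/mol barrier above the reactant at its lowest located minimum, in electronic energy at ωB97X-D/def2-TZVP//B3LYP-D3(BJ)/def2-SVP in the gas phase. The two ends show a reaction energy that comes to 27.5 kcal/mol between the reactant and the product, each at its lowest located minimum, in electronic energy at ωB97X-D/def2-TZVP//B3LYP-D3(BJ)/def2-SVP in the gas phase. In electronic energy in the gas phase, the change from B3LYP-D3(BJ)/def2-SVP to ωB97X-D/def2-TZVP//B3LYP-D3(BJ)/def2-SVP lowers the barrier, counted from the reactant at its lowest located minimum, by 3.9 kcal/mol.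

That leaves ωB97M-V/def2-TZVP. This single point yields a 29.7 kcal/mol barrier above the reactant at its lowest located minimum, in electronic energy at ωB97M-V/def2-TZVP//B3LYP-D3(BJ)/def2-SVP in the gas phase. With it goes a reaction energy that comes to 24.1 kcal/mol between the reactant and the product, each at its lowest located minimum, in electronic energy at ωB97M-V/def2-TZVP//B3LYP-D3(BJ)/def2-SVP in the gas phase. In electronic energy in the gas phase, the change from B3LYP-D3(BJ)/def2-SVP to ωB97M-V/def2-TZVP//B3LYP-D3(BJ)/def2-SVP lowers the barrier, counted from the reactant at its lowest located minimum, by 6.9 kcal/mol.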